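Which bonds have to be made and broken in `O=C(c1ccccc1)[CH2:3][CH2:5][O:6][CH:1]=[O:4]>>[OH:4][CH:1]=[O:6].O=C(c1ccccc1)[CH:3]=[CH2:5]`, and what are the molecules on its two sides?

The step drawn here, read from left to right, is an ester pyrolysis (syn elimination of an acid from a carboxylic or carbonic ester).

H3-O4 forms. H3-C3 breaks. C5-O6 breaks. H3 passes from C3 to O4. C3-C5 rises to a double bond, O6-C1 rises to a double bond, and C1-O4 drops to a single bond. The reactant, `[O:4]=[CH:1][O:6][CH2:5][CH2:3]C(=O)c1ccccc1`, is a formate ester: C1 carries one hydrogen, a double bond to O4 and a single bond to O6, and O6 links C1 to C5. C5 is a methylene carbon joined to O6 and to C3. C3 is a second methylene carbon, with H3 as one of its two hydrogens, and it is bonded to the carbonyl carbon of a ketone whose other substituent is a phenyl ring. On the product side stand two molecules. One is formic acid, `[O:6]=[CH:1][OH:4]`, in which O4 bears the former H3 and O6 is the carbonyl oxygen. The other is phenyl vinyl ketone, `[CH2:5]=[CH:3]C(=O)c1ccccc1`, in which C3 and C5 are the two carbons of the vinyl group, with C3 bonded to the carbonyl carbon and C5 a methylene end. At the transition state the reacting atoms form a ring of six atoms.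

The energies are electronic, in the gas phase; the geometries come from B3LYP-D3(BJ)/def2-SVP and stay the same at both levels; by reaction energy is meant the difference between the separate, relaxed molecules of the two sides. This step's reaction energy reads 20.0 kcal/mol at B3LYP-D3(BJ)/def2-SVP and 15.6 kcal/mol at B3LYP-D3(BJ)/def2-TZVP; the shift is -4.4 kcal/mol. For this class (220 counted steps), shifts run from -6.3 kcal/mol to -4.7 kcal/mol in eight cases of ten, with a median of -5.3 kcal/mol; among those counted, this step lies over that span. For a further step in this class, the estimate of the reaction energy at B3LYP-D3(BJ)/def2-TZVP is the value at B3LYP-D3(BJ)/def2-SVP less 5.3 kcal/mol, give or take 1.0 kcal/mol, as far as that span reaches from the median; such a margin covers the move from one level to the other and says nothing of the error left at the second. Applied to this step, the rule turns 20.0 kcal/mol into 14.7 kcal/mol (less 5.3 kcal/mol), where B3LYP-D3(BJ)/def2-TZVP gives 15.6 kcal/mol, a gap of 0.9 kcal/mol, inside the margin; a step beyond the span's end nearer the median can still lie inside the margin, which is the span's longer side.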